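What sits where, from the drawings alone. The first molecule is `C=C[C:9]#[N+:6][O-:3]`, a nitrile oxide: C9, N6 and O3 form a chain of three atoms, with the formal positive charge on N6 and the formal negative charge on O3. C9 carries a vinyl group, and O3 carries no group at all. The second molecule is `C1CC1[C:2]#[CH:1]`, a terminal alkyne. C2 carries a cyclopropyl group, a three-membered ring, and C1 carries a hydrogen. So each molecule has one reacting end with a group on it and one end without. The two ends of the first molecule have to meet the two carbons of the triple bond, and that can happen in two ways.

One way is `C=C[C:9]#[N+:6][O-:3].C1CC1[C:2]#[CH:1]>>C=C[c:9]1[n:6][o:3][c:2](C2CC2)[cH:1]1`. Here C9-C1 forms and O3-C2 forms. C2, with its cyclopropyl group, ends up bonded to oxygen, and the product is `C=Cc1cc(C2CC2)on1`. This is the substituted carbon at oxygen path. The other way is `C=C[C:9]#[N+:6][O-:3].C1CC1[C:2]#[CH:1]>>C=C[c:9]1[n:6][o:3][cH:1][c:2]1C1CC1`. Here C9-C2 forms and O3-C1 forms. C2 ends up bonded to C9, and the product is `C=C[c:9]1[n:6][o:3][cH:1][c:2]1C1CC1`. This is the substituted carbon at carbon path. Both paths make one carbon-carbon bond and one carbon-oxygen bond. What differs is which alkyne carbon goes to which end. In the second product the vinyl and cyclopropyl groups stand on adjacent ring atoms; in the first, C1 lies between their ring atoms. C9-N6 and C1-C2 are drawn triple on the left. On the right both stand in the new five-membered ring, and N6-O3 does too.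

The forecaster reasoned that two things would separate the paths. It argued that C2 on C9 would force the cyclopropyl and vinyl groups into the same region of space. It expected that C2 on the small oxygen end would keep the two groups apart. The second consideration should be electronic. The forecaster assumed that the cyclopropyl group would be a mild donor to the alkyne. That donation should raise the coefficient on C1 in the filled orbital of the alkyne. The forecaster thought that the larger coefficient of the empty orbital of the nitrile oxide would sit on C9. It reasoned that C9-C1 would be the better matched bond. Both lines of thought should point the same way. The forecaster expected that the substituted carbon at oxygen path would have the lower barrier. It thought that the alkyne would choose poorly between the two ways of meeting, and it guessed a figure for the gap between the barriers.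

What follows is electronic energy at ωB97M-V/def2-TZVP on geometries from B3LYP-D3(BJ)/def2-SVP in the gas phase, with each barrier counted from the separated molecules, wherever nothing else is named. First the order of the two paths: the blind forecast that the substituted carbon at oxygen path would have the lower barrier holds: the barrier in electronic energy above the separated molecules at ωB97M-V/def2-TZVP//B3LYP-D3(BJ)/def2-SVP in the gas phase on the substituted carbon at oxygen path, 14.7 kcal/mol, is lower than that on the substituted carbon at carbon path, 17.2 kcal/mol. The blind forecast of 2.5 kcal/mol for the gap by which the substituted carbon at oxygen path would lie below the other, both barriers taken in electronic energy above the separated molecules at ωB97M-V/def2-TZVP//B3LYP-D3(BJ)/def2-SVP in the gas phase, came out exactly right, which counts as a hit.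

What do the two saddle points look like? In each transition state the reacting atoms form a ring of five atoms. One saddle point has C9-C1 at 2.21 Å and O3-C2 at 2.46 Å at the transition state of the substituted carbon at oxygen path; the other has C9-C2 at 2.23 Å and O3-C1 at 2.30 Å at the transition state of the substituted carbon at carbon path. Bond orders are Wiberg bond orders in the IAO basis, at B3LYP-D3(BJ)/def2-SVP. How far have the new bonds come? Bond by bond, C9-C1 has made 22% of its change in bond order at the transition state of the substituted carbon at oxygen path, and O3-C2 has made 14% of its change in bond order. For the other saddle point, C9-C2 has made 22% of its change in bond order at the transition state of the substituted carbon at carbon path, and O3-C1 has made 18% of its change in bond order. C9-C2 and O3-C1 are about equally far along at the transition state of the substituted carbon at carbon path. The transition state is early in both paths.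

Now the verdict on the fork. The substituted carbon at oxygen path is favoured over the substituted carbon at carbon path, of the paths computed. In barrier terms, the barrier in electronic energy above the separated molecules at ωB97M-V/def2-TZVP//B3LYP-D3(BJ)/def2-SVP in the gas phase of the substituted carbon at oxygen path lies 2.5 kcal/mol below that of the substituted carbon at carbon path. Next, the two products. The reaction energy in electronic energy between the separate, relaxed molecules of the two sides at ωB97M-V/def2-TZVP//B3LYP-D3(BJ)/def2-SVP in the gas phase on the substituted carbon at carbon path, -82.5 kcal/mol, is higher than that on the substituted carbon at oxygen path, -85.2 kcal/mol. A second pair of barriers goes in these notes too: the barrier in electronic energy above the separated molecules at B3LYP-D3(BJ)/def2-SVP in the gas phase on the substituted carbon at oxygen path, 10.2 kcal/mol, is lower than that on the substituted carbon at carbon path, 12.9 kcal/mol.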